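`c1coc([C:9]2=[CH:7][C@@H:3]3O[C@H:4]2[CH:1]=[CH:6]3)c1`

Two bonds have to break, C4-C9 and C3-C7, in `c1coc([C:9]2=[CH:7][C@@H:3]3O[C@H:4]2[CH:1]=[CH:6]3)c1>>o1[cH:4][cH:1][cH:6][cH:3]1.c1coc([C:9]#[CH:7])c1`.

The step drawn here, read from left to right, is a retro-Diels-Alder loss of an alkyne from a 7-oxanorbornadiene to a furan.

What is the molecule on the left? It is a bicycle with C3 and C4 as its bridgeheads. Three bridges link them: a single oxygen atom, the pair C1 and C6 with a double bond between them, and the pair C7 and C9 with a double bond between them. C4 is bonded to C1 and C9, and C3 is bonded to C6 and C7.

What sits on these carbons? C1, C3, C4, C6 and C7 each carry one hydrogen. C9 carries a furan ring, bound through the ring carbon next to that ring's oxygen.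

What stands on the right? There are two separate molecules. One is unsubstituted furan, a five-membered ring with one oxygen. Its ring runs from the oxygen through C4, C1 and C6 to C3. The other is a terminal alkyne, with hydrogen on C7 and the furan ring on C9.

Which other bonds differ as drawn? C4-C1 rises to a double bond, C6-C3 rises to a double bond, and C1-C6 drops to a single bond. C7-C9 is a triple bond on the right. No bond on the right joins atoms that were apart on the left.

The two levels differ in how the energy is computed, not in the structures: the geometries are those of B3LYP-D3(BJ)/def2-SVP; by reaction energy is meant the difference between the separate, relaxed molecules of the two sides; electronic energies in the gas phase are used throughout.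

The reaction energy of this step is 12.8 kcal/mol at M06-2X/def2-TZVP, 17.0 kcal/mol at ωB97M-V/def2-TZVP; the shift is +4.2 kcal/mol.

In this class, with 242 steps counted, the same change of level shifts the reaction energy by +4.5 kcal/mol in the median, by +3.7 kcal/mol to +5.5 kcal/mol in eight of ten; this step, one of those counted, lies inside that span.

For a further step of this class, add 4.5 kcal/mol to its reaction energy at M06-2X/def2-TZVP to estimate the one at ωB97M-V/def2-TZVP, allowing 1.0 kcal/mol, as far as that span reaches from the median; what the margin covers is the shift's spread among the counted steps, not the error of either level.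

On this step: 12.8 kcal/mol plus 4.5 kcal/mol gives 17.3 kcal/mol; the calculation at ωB97M-V/def2-TZVP has 17.0 kcal/mol; the difference, 0.3 kcal/mol, is inside the margin.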